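We begin at the reactant end of the path, with both partners on the board and every bond as drawn: `[CH:2]#[N+:1][NH-:4].CC(C)(C)O[CH:3]=[C:6](C)C>>CC(C)(C)O[C@H:3]1[CH:2]=[N:1][NH:4][C:6]1(C)C`. The step drawn here, read from left to right, is a 1,3-dipolar cycloaddition of a nitrile imine to an alkene.

Let us read the left side atom by atom. In `[CH:2]#[N+:1][NH-:4]` the terminal carbon C2 carries one hydrogen and is joined to N1 by a triple bond. N1 bears the formal plus charge and is joined in turn to N4, which carries one hydrogen and the formal minus charge. In `C[C:6](C)=[CH:3]OC(C)(C)C` a double bond links C3 and C6. C3 carries one hydrogen and the oxygen of the tert-butoxy group; C6 carries two methyl groups.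

Now the right side. In `CC(C)(C)O[C@H:3]1[CH:2]=[N:1][NH:4][C:6]1(C)C` we find a ring of five atoms, and walking round it we meet C3, C2, N1, N4 and C6, then C3 again. The tert-butoxy group is still on C3, the two methyl groups are still on C6, and N4 still has its hydrogen. Neither formal charge remains in the drawing.

Comparing the two sides, we see what has to happen. Two bonds form, C2-C3 and N4-C6. C3-C6 drops to a single bond. C2-N1 is drawn as a triple bond on the left and as a double bond on the right.

We need our conventions in place now, as we start walking along the path. What follows is electronic energy at B3LYP-D3(BJ)/def2-SVP in the gas phase, with each barrier counted from the complex of the two partners, wherever nothing else is named. By bond order is meant the Wiberg bond order in the IAO basis.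

Our eyes stay on the atoms that must meet, C2 with C3 and N4 with C6: 26% of the way along the stretch of the path in which the bonds change, the electronic energy at B3LYP-D3(BJ)/def2-SVP in the gas phase lies 18.3 kcal/mol above the complex of the two partners; C2-C3 measures 2.35 Å (bond order 0.23), N4-C6 measures 2.42 Å (0.18).

Where does the transition state lie? The transition state lies at 30% of the stretch of the path in which the bonds change.

And how high does it stand? The calculation gives an 18.5 kcal/mol barrier above the complex of the two partners, in electronic energy at B3LYP-D3(BJ)/def2-SVP in the gas phase. Next to it stands a 19.1 kcal/mol barrier above the complex of the two partners, in electronic energy at ωB97M-V/def2-TZVP//B3LYP-D3(BJ)/def2-SVP in the gas phase.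

How far have the forming bonds come at that transition state? Early or late is judged here by the bond orders: on average the two forming bonds have come 26% of their way at the transition state (early under 40%, late over 60%), which makes it early; the place on the way, in per cent of the stretch, is a second measure.

The path runs in one stage.

Back to C2-C3 and N4-C6, now beyond the transition state: 76% of the way along the stretch of the path in which the bonds change, the electronic energy at B3LYP-D3(BJ)/def2-SVP in the gas phase lies 14.2 kcal/mol below the complex of the two partners; C2-C3 measures 1.75 Å (bond order 0.85), N4-C6 measures 1.94 Å (0.72).

From the point at 76% of that stretch the energy has 35.8 kcal/mol yet to fall to the minimum at the product end of the path. The step carries a -50.0 kcal/mol reaction energy between the minima at the two ends of the path, in electronic energy at B3LYP-D3(BJ)/def2-SVP in the gas phase. With the geometries unchanged, a better level, ωB97M-V/def2-TZVP, gives this step a reaction energy of -59.5 kcal/mol.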